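`CCCc1ccccc1[C:9]1=[CH:4][C:7](=[O:10])[C:8](=[O:6])[O:2]1`

A: The five-membered ring holds O2, C8, C7, C4 and C9. C9 carries an aryl group with a propyl group in the ortho position, and C4 next to it carries one hydrogen. C7 and C8 are neighbours, each with a carbonyl oxygen, O10 on C7 and O6 on C8, and C8 is also bonded to the ring oxygen O2. Here is the step as drawn: `CCCc1ccccc1[C:9]1=[CH:4][C:7](=[O:10])[C:8](=[O:6])[O:2]1>>CCCc1ccccc1[C:9]([CH:4]=[C:7]=[O:10])=[O:2].[C-:8]#[O+:6]`.

B: Which bonds have to go?

A: O2-C8 and C8-C7 break, and C8 leaves with O6 as carbon monoxide. In the open chain, O2-C9 rises to a double bond, C4-C9 drops to a single bond and C7-C4 rises to a double bond, while in the carbon monoxide C8-O6 rises to a triple bond. As drawn, from left to right, this step is a loss of carbon monoxide from a furan-2,3-dione to an alpha-oxoketene.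

B: Then what is the barrier of this step? How high is the saddle point, and how far does the number move with the kind of energy and with the method?

A: One saddle point can carry several numbers, so we start by fixing terms. What follows is electronic energy at ωB97M-V/def2-TZVP on geometries from B3LYP-D3(BJ)/def2-SVP in the gas phase wherever nothing else is named, with each barrier counted from the reactant at its lowest located minimum. On that footing the calculation finds a barrier in electronic energy above the reactant at its lowest located minimum at ωB97M-V/def2-TZVP//B3LYP-D3(BJ)/def2-SVP in the gas phase that comes to 28.2 kcal/mol.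

B: Add the zero-point energy.

A: The step then has a barrier in electronic energy with zero-point energy above the reactant at its lowest located minimum at ωB97M-V/def2-TZVP//B3LYP-D3(BJ)/def2-SVP in the gas phase that comes to 25.5 kcal/mol.

B: And the enthalpy?

A: Here the step shows a barrier in enthalpy above the reactant at its lowest located minimum at ωB97M-V/def2-TZVP//B3LYP-D3(BJ)/def2-SVP in the gas phase that comes to 26.1 kcal/mol.

B: What about free energy?

A: The free energy of activation is the free-energy gap between the saddle point and the reactant, the quantity on which a rate constant depends. The first version is a barrier in free energy (harmonic, 1 atm) above the reactant at its lowest located minimum at ωB97M-V/def2-TZVP//B3LYP-D3(BJ)/def2-SVP in the gas phase that comes to 24.8 kcal/mol. Changing the standard state brings a barrier in free energy (harmonic, 1 M) above the reactant at its lowest located minimum at ωB97M-V/def2-TZVP//B3LYP-D3(BJ)/def2-SVP in the gas phase that comes to 24.8 kcal/mol.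

B: And with the low modes handled differently?

A: The step then has a barrier in free energy (low modes after Grimme, 1 atm) above the reactant at its lowest located minimum at ωB97M-V/def2-TZVP//B3LYP-D3(BJ)/def2-SVP in the gas phase that comes to 24.9 kcal/mol. Changing the standard state there brings a barrier in free energy (low modes after Grimme, 1 M) above the reactant at its lowest located minimum at ωB97M-V/def2-TZVP//B3LYP-D3(BJ)/def2-SVP in the gas phase that comes to 24.9 kcal/mol.

B: Now hold the structures and change the method. What comes out?

A: Keeping the structures of the saddle point and of the minima on both sides as B3LYP-D3(BJ)/def2-SVP gave them, the barrier in electronic energy above the reactant at its lowest located minimum in the gas phase is 28.2 kcal/mol at B3LYP-D3(BJ)/def2-SVP, 28.3 kcal/mol at B3LYP/6-31G(d), 34.5 kcal/mol at PBE0-D3(BJ)/def2-SVP, 32.7 kcal/mol at ωB97X-D/def2-SVP and 28.2 kcal/mol at ωB97M-V/def2-TZVP.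

B: And each one against the level that produced the geometries?

A: For the first comparison, going from B3LYP-D3(BJ)/def2-SVP to PBE0-D3(BJ)/def2-SVP//B3LYP-D3(BJ)/def2-SVP, in electronic energy in the gas phase, raises the barrier, counted from the reactant at its lowest located minimum, by 6.3 kcal/mol. Likewise, going from B3LYP-D3(BJ)/def2-SVP to ωB97X-D/def2-SVP//B3LYP-D3(BJ)/def2-SVP, in electronic energy in the gas phase, raises the barrier, counted from the reactant at its lowest located minimum, by 4.5 kcal/mol. As for the remaining one, going from B3LYP-D3(BJ)/def2-SVP to B3LYP/6-31G(d)//B3LYP-D3(BJ)/def2-SVP, in electronic energy in the gas phase, moves the barrier, counted from the reactant at its lowest located minimum, by 0.1 kcal/mol, which counts as about the same.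

B: Where does the step lead?

A: The step shows a reaction energy in electronic energy between the minima at the two ends of the path at B3LYP-D3(BJ)/def2-SVP in the gas phase that comes to 18.0 kcal/mol. It also shows a reaction energy in electronic energy between the minima at the two ends of the path at ωB97M-V/def2-TZVP//B3LYP-D3(BJ)/def2-SVP in the gas phase that comes to 11.4 kcal/mol.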